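`CC(C)/[CH:5]=[S+:7]/[O-:8].C1CC1[CH:3]=[CH2:1]>>CC(C)[C@H:5]1[S:7][O:8][C@H:3](C2CC2)[CH2:1]1`

`CC(C)/[CH:5]=[S+:7]/[O-:8].CNC(=O)[CH:3]=[CH2:1]>>CNC(=O)[C@@H:3]1[O:8][S:7][C@@H:5](C(C)C)[CH2:1]1`

One class holds both reactions shown: taken from left to right as drawn, either one is a 1,3-dipolar cycloaddition of a sulfine (a thiocarbonyl oxide) to an alkene.

A single group separates the two reactions: C3 carries a cyclopropyl group in the cyclopropyl member and a methylcarbamoyl group, joined to C3 through its carbonyl carbon, in the methylcarbamoyl member. On the left-hand side of each reaction stand two separate molecules. One, common to both members, is the sulfine, in which C5 bears an isopropyl group and is doubly bonded to S7, with a positive formal charge on S7 and a negative one on O8. The other is a terminal alkene, with its double bond between the methylene carbon C1 and C3. On the right-hand side stands one neutral molecule, a five-membered ring running through C5, S7, O8, C3 and C1. This ring has two bonds that the left-hand side lacks: C5-C1 and O8-C3. C5-S7 drops to a single bond, as does C1-C3, and the formal charges on S7 and O8 are gone. The changed group sits directly on an atom whose bonds change: on the left-hand side on the alkene carbon C3, on the right-hand side on the ring carbon C3, bonded to O8 and C1.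

The same structures, those optimised at B3LYP-D3(BJ)/def2-SVP, are used at both levels; gas phase and electronic energy are common to the four reaction energies; one definition serves both members: right-hand side less left-hand side, taken between the separate, relaxed molecules of the two sides; a difference of 1.0 kcal/mol or less is too close to call; above that, the lower reaction energy is the more negative or less positive one. At B3LYP-D3(BJ)/def2-SVP, -45.3 kcal/mol is computed as the reaction energy of the cyclopropyl member, -48.9 kcal/mol as that of the methylcarbamoyl member; the methylcarbamoyl member's reaction energy is the lower of the two, by 3.6 kcal/mol. Taken at B3LYP-D3(BJ)/def2-TZVP, the reaction energy is -27.3 kcal/mol in the cyclopropyl member's case and -30.0 kcal/mol in the methylcarbamoyl member's; the two differ by 2.7 kcal/mol, with the methylcarbamoyl member the lower. Subtracting the cyclopropyl member's reaction energy from the methylcarbamoyl member's gives the energy of a formal exchange: the methylcarbamoyl member's reaction forwards, the cyclopropyl member's backwards. The step from B3LYP-D3(BJ)/def2-SVP to B3LYP-D3(BJ)/def2-TZVP changes the reaction energy of the cyclopropyl member by +18.0 kcal/mol and that of the methylcarbamoyl member by +18.9 kcal/mol: the difference goes from -3.6 kcal/mol to -2.7 kcal/mol, a change of 0.9 kcal/mol. For this class the count runs over 480 pairs, which draw on 376 reactions: one reaction energy shifts by 18.3 kcal/mol and a pair's difference by 0.6 kcal/mol (median sizes); in eight pairs out of ten the difference changes by 1.5 kcal/mol at most; ranking is possible at B3LYP-D3(BJ)/def2-SVP for 374 pairs: at B3LYP-D3(BJ)/def2-TZVP the ranking comes out the same in 329, opposite in 2, too close to call in 43; this pair is part of that count. On a further pair from this class, carry the difference at B3LYP-D3(BJ)/def2-SVP over unchanged; eight times out of ten the difference at B3LYP-D3(BJ)/def2-TZVP lies within 1.5 kcal/mol of that; the ranking is kept in 329 of 374 ranked pairs; the 0.6 kcal/mol of a difference compares with 18.3 kcal/mol for a reaction energy on its own: at least double; the accuracy of either level is not what these counts test. For this pair the rule is off by 0.9 kcal/mol, a miss within the 1.5 kcal/mol that covers eight pairs in ten; the ranking is the same both times: the methylcarbamoyl member lies lower at B3LYP-D3(BJ)/def2-SVP and at B3LYP-D3(BJ)/def2-TZVP.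

How often such an estimate holds was counted on some computed cases of the class; for further cases it may hold less often.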